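Take the reaction as drawn, and look at the groups that sit on or next to the reacting atoms: `COC(=O)[C:1](C)=[N+:8]=[N-:3].C/[N:5]=[CH:6]/CC(F)F>>COC(=O)[C@:1]1(C)[N:8]=[N:3][N:5](C)[C@@H:6]1CC(F)F`. The step drawn here, read from left to right, is a 1,3-dipolar cycloaddition of a diazo compound to an imine. What do you find on the diazo carbon, C1? It carries a methyl group and a methyl ester group, and it is double-bonded to N8. N8, the middle nitrogen of the diazo group, has the formal positive charge, and N3, the end nitrogen, has the formal negative charge. Now the second molecule. Its carbon-nitrogen double bond runs between C6 and N5. N5 carries a methyl group. C6 carries one hydrogen and a difluoroethyl group, in which a methylene group stands on C6 and both fluorines stand on the next carbon out. Which bonds have to change? Two bonds form. C1-C6 is a new bond between the diazo carbon and the imine carbon, and N3-N5 is a new bond between the end nitrogen of the diazo group and the imine nitrogen. C1-N8 drops to a single bond. C6-N5 drops to a single bond. And what is new in the product? A ring runs through C1, N8, N3, N5 and C6, the formal charges are gone, and C1 and C6 are stereocentres with the configurations as drawn. Both barriers count from the separated molecules, at B3LYP-D3(BJ)/def2-SVP in the gas phase, with geometries and harmonic frequencies of that level; in this class two molecules meet at the saddle point. Vibrations keep half a quantum each even at absolute zero: the zero-point energy; its change on the way to the saddle point goes into the barrier. This step's correction, +1.5 kcal/mol, is the barrier with zero-point energy, 18.7 kcal/mol, less the electronic barrier, 17.2 kcal/mol. The class is counted over 68 steps: their median correction is +1.7 kcal/mol, and four in five of them fall between +1.3 kcal/mol and +2.1 kcal/mol; the step told here lies inside that range. To estimate a further step of this class, add 1.7 kcal/mol to its electronic barrier and expect to be within 0.4 kcal/mol, as for at least four in five counted steps. Applied here the rule yields 18.9 kcal/mol, the calculation 18.7 kcal/mol; that leaves 0.2 kcal/mol, which is inside the margin.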